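Which bonds have to be made and broken in this reaction: `C[C:6]#[N+:5][C-:2](c1ccccc1F)[CH:3]=[CH2:1]>>C[C:6]1=[N:5][C:2](c2ccccc2F)=[CH:3][CH2:1]1`?

One bond has to be made, C6-C1, and no pair of atoms comes apart anywhere in the drawing. As drawn, from left to right, this step is a 1,5-electrocyclisation of a C-vinyl nitrile ylide.

Start with the reactant and read along its chain of five atoms: C1, C3, C2, N5, C6. C1 is a methylene end with two hydrogens, and it is double-bonded to C3, which carries one hydrogen. C3 is joined by a single bond to C2. C2 has no hydrogen: it bears a formal minus charge and a phenyl ring with fluorine on the ring carbon next to the point of attachment. C2 is also bonded to N5, which bears a formal plus charge and has a triple bond to C6. C6 has two neighbours, N5 and a methyl group.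

C1 and C6 are the two ends of the chain, and C6-C1 is the new bond between them. Three drawn bond orders change in the same step. C3-C1 drops to a single bond. C2-C3 rises to a double bond. C6-N5 drops to a double bond. C2-N5 is drawn as a single bond on both sides of the arrow.

New in the product is a five-membered ring of C1, C3, C2, N5 and C6, and the two formal charges are absent from it. C1 is now a ring methylene, C2 bears the fluorophenyl ring, C6 bears the methyl group, and N5 has two ring neighbours.

Both barriers count from the reactant at its lowest located minimum, at B3LYP-D3(BJ)/def2-SVP, with geometries and harmonic frequencies of that level, as an ideal gas at 298.15 K and 1 atm; in this class one molecule passes through the saddle point. A Gibbs free energy of activation adds to the electronic barrier the changes in zero-point energy, thermal enthalpy and, times minus the temperature, entropy. A correction of +0.7 kcal/mol leads from 10.5 kcal/mol in electronic energy to 11.2 kcal/mol in free energy. One molecule keeps its translation and nearly all its rotation: the entropy term alone comes to +1.8 kcal/mol. Over 66 counted reactions of the class: a median of +0.7 kcal/mol, -0.2 kcal/mol to +1.0 kcal/mol for four in five; here it lies inside that range. Among these reactions a correction of +0.7 kcal/mol brought the electronic barrier to the one in free energy, within a margin of 0.9 kcal/mol, in at least four cases in five. 10.5 kcal/mol plus 0.7 kcal/mol makes 11.2 kcal/mol; computed: 11.2 kcal/mol; the gap, 0.0 kcal/mol, lies inside the margin.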